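`C/[N+:7]([CH2-:3])=[CH:1]/[C:8](C)=O.C/[CH:4]=[CH:2]/[N+](=O)[O-]`

Two bonds have to be made here, C1-C2 and C3-C4, and the drawing shows none that breaks outright. Let us put the whole step on the board: `C/[N+:7]([CH2-:3])=[CH:1]/[C:8](C)=O.C/[CH:4]=[CH:2]/[N+](=O)[O-]>>C[N:7]1[CH2:3][C@@H:4](C)[C@H:2]([N+](=O)[O-])[C@@H:1]1[C:8](C)=O`. As drawn, from left to right, this step is a 1,3-dipolar cycloaddition of an azomethine ylide to an alkene.

Take the left-hand partner, `C/[N+:7]([CH2-:3])=[CH:1]/[C:8](C)=O`. N7 carries a methyl group and two carbons, C3 and C1. C3 is a methylene end with the formal negative charge, N7 has the formal positive charge, and N7 is double-bonded to C1. C1 also holds one hydrogen and the carbonyl carbon C8, which has its own methyl group. The other partner, `C/[CH:4]=[CH:2]/[N+](=O)[O-]`, is an alkene: C4 holds a methyl group, and C2 holds the nitro group. C1 has to bond to C2, and C3 has to bond to C4.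

The product is `C[N:7]1[CH2:3][C@@H:4](C)[C@H:2]([N+](=O)[O-])[C@@H:1]1[C:8](C)=O`. Its ring has five members, one of them a nitrogen. In that ring, N7 is joined to both C1 and C3, and C1-N7 and C2-C4 each drop to a single bond. The transition state we follow here is the exo one.

Now we want numbers, and two conventions come with them. Unless something else is named, barriers are counted from the complex of the two partners and given in electronic energy, in the gas phase, at B3LYP-D3(BJ)/def2-SVP. The bond orders are of Wiberg's kind, in the IAO basis and the charges are IAO charges.

We put our finger on C1-C2 and C3-C4. 24% into the stretch of the path in which the bonds change, the electronic energy at B3LYP-D3(BJ)/def2-SVP in the gas phase stands at 8.8 kcal/mol above the complex of the two partners; C1-C2 is 2.80 Å long (bond order 0.10), C3-C4 is 2.42 Å long (0.20).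

How high is the barrier to making C1-C2 and C3-C4? The calculation gives a barrier of 9.5 kcal/mol above the complex of the two partners, in electronic energy at B3LYP-D3(BJ)/def2-SVP in the gas phase. Right beside it stands a barrier of 12.9 kcal/mol above the complex of the two partners, in electronic energy at ωB97M-V/def2-TZVP//B3LYP-D3(BJ)/def2-SVP in the gas phase.

Where, along the making of C1-C2 and C3-C4, does the transition state lie? 33% of the stretch of the path in which the bonds change lies before the transition state.

Which of C1-C2 and C3-C4 has come further at the transition state? C3-C4 is further along than C1-C2 at the transition state.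

Do C1-C2 and C3-C4 change together or one after the other? Along the path C1-C2 lags behind C3-C4. In figures, C3-C4 has made half of its change by 41% of the stretch of the path in which the bonds change, and C1-C2 has made half of its change by 70% of that stretch.

We go on along the path and look again at C1-C2 and C3-C4. 98% into the stretch of the path in which the bonds change, the electronic energy at B3LYP-D3(BJ)/def2-SVP in the gas phase stands at 26.4 kcal/mol below the complex of the two partners; C1-C2 is 1.67 Å long (bond order 0.87), C3-C4 is 1.56 Å long (0.96).

From the point at 98% of that stretch the energy has 8.2 kcal/mol yet to fall to the minimum at the product end of the path. The step as drawn comes with a reaction energy that comes to -34.6 kcal/mol between the minima at the two ends of the path, in electronic energy at B3LYP-D3(BJ)/def2-SVP in the gas phase. With the geometries unchanged, a better level, ωB97M-V/def2-TZVP, gives this step a reaction energy of -44.0 kcal/mol.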